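Which groups sit on the reacting atoms? In `COc1ccc([C:8]#[CH:1])cc1` the alkyne carbon C8 bears a para-methoxyphenyl ring and C1 bears one hydrogen. In `[CH:7]#[N+:5][CH2-:3]` C7 bears one hydrogen and is triply bonded to N5, and C3 is a methylene end with a formal negative charge, bonded to the positively charged N5.

What does the step join? The step as drawn is `[CH:7]#[N+:5][CH2-:3].COc1ccc([C:8]#[CH:1])cc1>>COc1ccc([C:8]2=[CH:1][CH2:3][N:5]=[CH:7]2)cc1`. The step drawn here, read from left to right, is a 1,3-dipolar cycloaddition of a nitrile ylide to an alkyne. C7-C8 and C3-C1 form, and C8-C1 and N5-C7 are each drawn triple on the left and double on the right. The product ring has five atoms: C1, C3, N5, C7 and C8.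

What barrier should such a pair face? The forecaster reasoned that a poorly stabilised and high-lying dipole should keep the barrier down. It expected the electron-rich alkyne to weaken the match between the partners slightly, and it expected the bending of alkyne and dipole to add a cost. And what should the ring closure release? The forecaster argued that trading two pi bonds for two sigma bonds should release energy, and it expected the quenching of the ylide's charge separation to add to that.

How high is the saddle point? Energies are given in electronic energy at ωB97M-V/def2-TZVP//B3LYP-D3(BJ)/def2-SVP in the gas phase and a barrier is counted from the separated molecules, unless something else is named. The calculation gives a 10.1 kcal/mol barrier above the separated molecules, in electronic energy at ωB97M-V/def2-TZVP//B3LYP-D3(BJ)/def2-SVP in the gas phase. The blind forecast of 8.0 kcal/mol for the barrier in electronic energy above the separated molecules at ωB97M-V/def2-TZVP//B3LYP-D3(BJ)/def2-SVP in the gas phase came out 2.1 kcal/mol too low.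

What happens to that number when the kind of energy changes? Zero-point energy comes in with a 10.9 kcal/mol barrier above the separated molecules, in electronic energy with zero-point energy at ωB97M-V/def2-TZVP//B3LYP-D3(BJ)/def2-SVP in the gas phase. Enthalpy stands at a 10.6 kcal/mol barrier above the separated molecules, in enthalpy at ωB97M-V/def2-TZVP//B3LYP-D3(BJ)/def2-SVP in the gas phase. Free energy is next: going from electronic energy to free energy (harmonic, 1 atm) at B3LYP-D3(BJ)/def2-SVP in the gas phase raises the barrier, counted from the separated molecules, by 11.9 kcal/mol. This kind of energy shows a 22.0 kcal/mol barrier above the separated molecules, in free energy (harmonic, 1 atm) at ωB97M-V/def2-TZVP//B3LYP-D3(BJ)/def2-SVP in the gas phase. A separate treatment of the low modes shows a 22.9 kcal/mol barrier above the separated molecules, in free energy (low modes after Grimme, 1 atm) at ωB97M-V/def2-TZVP//B3LYP-D3(BJ)/def2-SVP in the gas phase.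

What does the reference concentration do? A standard state names the reference concentration that a free energy refers to, and for dissolved molecules that is a fixed molar concentration. Moved to that molar reference, the harmonic free energy shows a 20.1 kcal/mol barrier above the separated molecules, in free energy (harmonic, 1 M) at ωB97M-V/def2-TZVP//B3LYP-D3(BJ)/def2-SVP in the gas phase. The low-mode treatment on the same reference shows a 21.0 kcal/mol barrier above the separated molecules, in free energy (low modes after Grimme, 1 M) at ωB97M-V/def2-TZVP//B3LYP-D3(BJ)/def2-SVP in the gas phase.

Where does the step lead? The path closes with a reaction energy that comes to -90.9 kcal/mol between the minima at the two ends of the path, in electronic energy at ωB97M-V/def2-TZVP//B3LYP-D3(BJ)/def2-SVP in the gas phase. The geometry's own level shows a reaction energy that comes to -87.1 kcal/mol between the minima at the two ends of the path, in electronic energy at B3LYP-D3(BJ)/def2-SVP in the gas phase. The separated sides show a reaction energy that comes to -94.5 kcal/mol between the separate, relaxed molecules of the two sides, in electronic energy at ωB97M-V/def2-TZVP//B3LYP-D3(BJ)/def2-SVP in the gas phase. The blind forecast of -72.0 kcal/mol for the reaction energy in electronic energy between the separate, relaxed molecules of the two sides at ωB97M-V/def2-TZVP//B3LYP-D3(BJ)/def2-SVP in the gas phase came out 22.5 kcal/mol too high.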